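The forecaster pictured a four-centre group transfer on seeing `C[C:8](C)=[CH2:2].C=[C:4](C)[CH:1]=O>>C=[C:4](C)[CH2:2][C:8](C)(C)[CH:1]=O`. Partner A is `C=[C:4](C)[CH:1]=O`, which bears C1 and C4, and partner B is `[CH2:2]=[C:8](C)C`, which bears C2 and C8. Partner A carries an aldehyde group on C4, and C4 also bears a methyl group and a methylene end. Partner B has two methyl groups on C8, and C8 is double-bonded to the methylene carbon C2. In the drawn product the aldehyde carbon C1 stands on C8, which now bears two methyl groups, C1 and C2. The carbon C2 has become a methylene bridge between C4 and C8, and C4 keeps its methyl group and its own double bond to the methylene end. Two bonds form, C4-C2 and C1-C8, while C4-C1 breaks and C8-C2 drops to a single bond. The reacting atoms form a ring of four atoms: C4, C2, C8 and C1.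

The forecaster reasoned that such a small cyclic array has no favourable orbital phase relationship, so the barrier should exceed what an allowed pericyclic step would need. Some relief should come from the two methyl groups on C8 and the carbonyl on C1, but the forecaster judged that relief to be limited. The forecaster reasoned that bond breaking and bond making are coupled in one ring and that the step is only moderately exothermic, so the transition state should be central. The forecaster expected C4-C1 to be clearly stretched at that point. It reasoned that cleavage of C4-C1 should lag the approach of C2 to C4, so C4-C2 should remain a bit longer than C4-C1.

The geometry of the exchange can be taken up bond by bond. The path runs in one stage. The new bond to the methylene carbon ends with C4-C2 measuring 1.52 Å at the product end of the path, and the optimised saddle point has C4-C2 measuring 2.04 Å at the transition state. The forecast of 2.20 Å for C4-C2 was 0.16 Å too long. The breaking bond starts from C4-C1 measuring 1.48 Å at the reactant end of the path and reaches C4-C1 measuring 1.73 Å at the transition state. The forecast of 2.10 Å for C4-C1 was 0.37 Å too long. For the other new bond the saddle point has C1-C8 measuring 1.72 Å, against C1-C8 measuring 1.52 Å at the product end of the path. C1-C8 at the transition state, 1.72 Å, is shorter than C4-C2, 2.04 Å, and C1-C8 at the transition state, 1.72 Å, and C4-C1, 1.73 Å, are about the same.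

Lengths alone leave open how far each bond has come, and bond orders take up that question. The bond orders are of Wiberg's kind, in the IAO basis and the charges are IAO charges, at B3LYP-D3(BJ)/def2-SVP. The saddle point carries a bond order of 0.39 for C4-C2 at the transition state, a bond order of 0.66 for C1-C8 and a bond order of 0.68 for C4-C1. The drawn double bond between C2 and C8 stands at a bond order of 1.15 for C8-C2. Set against the two ends of the path, C4-C2 has made 38% of its change in bond order, C1-C8 has made 69% of its change in bond order and C4-C1 has made 35% of its change in bond order. At the transition state, C4-C2 is less advanced than C1-C8, and along the path C4-C1 lags behind C1-C8. On average the three forming and breaking bonds stand at 48% of their change in bond order at the transition state. The blind forecast that the transition state would be central holds: the transition state is central.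

The next question is how charge is shared between the two molecules at this point. Partner B has given up 0.19 e of charge at the transition state, and partner A has taken up 0.19 e of charge at the transition state. On the methylene carbon of partner B the calculation finds -0.33 e on C2 at the reactant end of the path and then -0.12 e on C2 at the transition state.

What remains is the energy of this four-membered arrangement. Unless something else is named, an energy here is an electronic energy at ωB97M-V/def2-TZVP on geometries from B3LYP-D3(BJ)/def2-SVP in the gas phase, and a barrier is counted from the complex of the two partners. Among the frontier orbitals, the gap from the HOMO of partner A to the LUMO of partner B at B3LYP-D3(BJ)/def2-SVP, 7.6 eV, is larger than the gap from the HOMO of partner B to the LUMO of partner A at B3LYP-D3(BJ)/def2-SVP, 4.9 eV. The cost of bending both molecules into their shapes at the saddle point comes next: the electronic distortion energy of partner A at B3LYP-D3(BJ)/def2-SVP in the gas phase, 41.0 kcal/mol, is larger than that of partner B, 19.5 kcal/mol. The 41.0 kcal/mol of electronic energy to distort partner A, the 19.5 kcal/mol of electronic energy to distort partner B and the electronic interaction energy of 4.6 kcal/mol between them add up to the barrier of 65.1 kcal/mol in electronic energy above the separated molecules at B3LYP-D3(BJ)/def2-SVP in the gas phase. From the complex, the calculation gives a barrier in electronic energy above the complex of the two partners at ωB97M-V/def2-TZVP//B3LYP-D3(BJ)/def2-SVP in the gas phase that comes to 74.1 kcal/mol. The blind forecast of 48.0 kcal/mol for the barrier in electronic energy above the complex of the two partners at ωB97M-V/def2-TZVP//B3LYP-D3(BJ)/def2-SVP in the gas phase was 26.1 kcal/mol too low.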